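Let us start at the reactant end of the path, with every bond as drawn on the left of this scheme: `Brc1ccc([NH2+:7][BH3-:1])cc1.O=[C:2]=[O:5]>>Brc1ccc([NH:7][BH2:1])cc1.O=[CH:2][OH:5]`. As drawn, from left to right, this step is a transfer of two hydrogens from an amine borane to carbon dioxide.

Look at the left side with me. You have a benzene ring with a bromine on it, and opposite the bromine stands N7. This nitrogen carries a formal plus charge and holds H7, one further hydrogen and the boron B1. B1 carries a formal minus charge and holds H1 and two further hydrogens. The partner is carbon dioxide, with C2 double-bonded to O5 and to a second oxygen.

Now read the right side. The former H1 sits on C2, and the former H7 sits on O5. Two bonds form, H1-C2 and H7-O5. Two bonds break, B1-H1 and H7-N7. C2-O5 drops to a single bond. Notice what stays in place: the ring, the bromine and the second oxygen on C2. You can read all of that from the drawing. For the rest you need the calculation and two conventions for reading it.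

Unless something else is named, an energy here is an electronic energy at B3LYP-D3(BJ)/def2-SVP in the gas phase, and a barrier is counted from the complex of the two partners. Also, charges are IAO charges and bond orders are Wiberg bond orders in the IAO basis.

Four labels matter from here on: H1 and H7 are the hydrogens on the move, and C2 and O5 are the atoms that take them. Where do H1 and H7 stand partway along the path? 26% into the stretch of the path in which the bonds change, the electronic energy at B3LYP-D3(BJ)/def2-SVP in the gas phase stands at 16.1 kcal/mol above the complex of the two partners; H7-O5 is 1.55 Å long (bond order 0.14), H1-C2 is 1.59 Å long (0.21), H7-N7 is 1.05 Å long (0.73), B1-H1 is 1.27 Å long (0.73).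

Where does the transition state lie? The transition state lies at 44% of the stretch of the path in which the bonds change. How high is it? The calculation gives a barrier of 21.6 kcal/mol in electronic energy above the complex of the two partners at B3LYP-D3(BJ)/def2-SVP in the gas phase. Next to it stands a barrier of 27.1 kcal/mol in electronic energy above the complex of the two partners at ωB97M-V/def2-TZVP//B3LYP-D3(BJ)/def2-SVP in the gas phase.

How far have the four bonds changed at that saddle point? The four forming and breaking bonds have made 53% of their change in bond order at the transition state, on average: by that measure (under 40% early, over 60% late) it is central; where it lies on the way, in per cent of the stretch, is another measure. What about the two bonds at H1? At the transition state, B1-H1 and H1-C2 are about equally far along. And the two bonds at H7? H7-N7 and H7-O5 are about equally far along at the transition state. Which of the two breaking bonds has gone further there? At the transition state, B1-H1 is further along than H7-N7.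

Now move on beyond the transition state. Keep your eye on O5 and C2, and on the atoms N7 and B1 that H7 and H1 came from. 76% into the stretch of the path in which the bonds change, the electronic energy at B3LYP-D3(BJ)/def2-SVP in the gas phase stands at 9.6 kcal/mol above the complex of the two partners; H7-O5 is 0.99 Å long (bond order 0.76), H1-C2 is 1.12 Å long (0.81), H7-N7 is 1.78 Å long (0.09), B1-H1 is 1.78 Å long (0.11). The point at 76% of that stretch is not the path's end: its energy stands 10.3 kcal/mol above the minimum at the product end of the path. For this path you have a -0.7 kcal/mol reaction energy in electronic energy between the minima at the two ends of the path at B3LYP-D3(BJ)/def2-SVP in the gas phase.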